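B: How high is the barrier when the trifluoromethyl radical meets this substrate, and where does the step end?

A: Start from the drawing of the substrate, the radical and the product: `O=C(c1ccsc1)[C:8](Cn1ccccc1=O)=[CH2:9].F[C:6](F)F>>O=C(c1ccsc1)[C:8](Cn1ccccc1=O)[CH2:9][C:6](F)(F)F`

B: Which bonds change in that drawing?

A: One bond forms, C9-C6, between the methylene carbon of the alkene and the radical carbon. No bond breaks. C9-C8 becomes a single bond.

The step is an addition of a carbon radical to the unsubstituted end of an alkene that bears a carbonyl group.

B: Which groups sit on the reacting atoms?

A: C6 bears three fluorine atoms. C9 bears two hydrogens. C8, its neighbour, bears the carbonyl group, which leads on to a five-membered ring with sulfur in it. C8 also bears a methylene group joined to the nitrogen of a six-membered ring with a carbonyl group of its own. In the product, C8 is drawn as the radical carbon.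

B: How far apart are C9 and C6 at the transition state, and what does the alkene bond look like there?

A: The optimised structure shows a C9-C6 separation of 2.53 Å at the saddle point and C9-C8 measuring 1.34 Å in the transition state.

B: And the alkene bond in the reactant?

A: The reactant shows a C9-C8 distance of 1.33 Å at the reactant end.

B: What do the two bonds look like in the product?

A: The product shows a C9-C6 distance of 1.51 Å in the path's last minimum and C9-C8 measuring 1.49 Å in the path's last minimum.

B: Now the energies. What are they based on?

A: Here, barriers count from the complex of both partners, in gas-phase electronic energy. Behind the energies and geometries stands OrbMol v2 (a neural network potential).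

B: How large is the barrier, then?

A: The calculation yields a 1.1 kcal/mol barrier. A single arrangement and conformer of the partners was followed, and a lower one may exist.

B: And where does the step end?

A: It ends with a -47.1 kcal/mol reaction energy between the two end minima. The potential approximates ωB97M-V in def2-TZVPD.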